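How high is the barrier in `C=C/[CH:7]=[N+:1](\C)[CH2-:8].C[C:5]#[C:3]CC#N>>C=C[C@H:7]1[N:1](C)[CH2:8][C:3](CC#N)=[C:5]1C`, and what does its transition state look like?

The forecaster's first thought was that the charged nitrogen N1 flanked by C7 and C8 would be a high-energy and highly reactive unit, and that the triple bond C3-C5 would be a good place for it to add. Let us fix what the drawing says. As drawn, from left to right, this step is a 1,3-dipolar cycloaddition of an azomethine ylide to an alkyne. Partner A is `C=C/[CH:7]=[N+:1](/[CH2-:8])C`, which bears N1, C7 and C8, and partner B is `C[C:5]#[C:3]CC#N`, which bears C3 and C5. C7 carries a vinyl group and C8 is a methylene end, while C3 carries the cyanomethyl group and C5 a methyl group. C7-C5 and C8-C3 form, C5-C3 drops to a double bond and C7-N1 drops to a single bond. The product ring has five atoms: N1, C7, C5, C3 and C8.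

From here the forecast moved to the two ends. The vinyl group on C7 was expected to draw negative charge away from that end and make it less reactive. The forecaster judged C8 to be the more nucleophilic and more accessible end. The cyanomethyl group should make C3 somewhat more electrophilic than C5. On this reasoning C8-C3 was expected to be shorter than C7-C5 at the saddle point. The forecaster reasoned that the reactive partner A would keep the barrier down and that the vinyl group on C7 would add to it. Because the step should be strongly exothermic, the forecaster expected an early transition state with both forming bonds still long.

Now to the calculation. The setting, unless another is named: electronic energy, ωB97M-V/def2-TZVP//B3LYP-D3(BJ)/def2-SVP, the gas phase, with a barrier measured from the separated molecules. Over the whole step the calculation gives a reaction energy of -84.9 kcal/mol in electronic energy between the separate, relaxed molecules of the two sides at ωB97M-V/def2-TZVP//B3LYP-D3(BJ)/def2-SVP in the gas phase. The saddle point has two figures for its height. One is a barrier of 7.1 kcal/mol in electronic energy above the complex of the two partners at ωB97M-V/def2-TZVP//B3LYP-D3(BJ)/def2-SVP in the gas phase. The other is a barrier of -1.1 kcal/mol in electronic energy above the separated molecules at ωB97M-V/def2-TZVP//B3LYP-D3(BJ)/def2-SVP in the gas phase. The blind forecast of 13.0 kcal/mol for the barrier in electronic energy above the separated molecules at ωB97M-V/def2-TZVP//B3LYP-D3(BJ)/def2-SVP in the gas phase was 14.1 kcal/mol too high. The minus sign means that the saddle point lies below the separated molecules, which first bind to a complex 8.2 kcal/mol below them.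

What does reaching the saddle point cost each partner? The electronic distortion energy of partner A at B3LYP-D3(BJ)/def2-SVP in the gas phase, 5.3 kcal/mol, is smaller than that of partner B, 9.2 kcal/mol. Against that stands an electronic interaction energy of -18.1 kcal/mol between the two distorted partners at the transition state at B3LYP-D3(BJ)/def2-SVP in the gas phase. For the frontier orbitals, the gap from the HOMO of partner A to the LUMO of partner B at B3LYP-D3(BJ)/def2-SVP, 4.5 eV, is smaller than the gap from the HOMO of partner B to the LUMO of partner A at B3LYP-D3(BJ)/def2-SVP, 6.6 eV.

Next, the geometry. The optimised structure has C7-C5 measuring 2.60 Å at the transition state. The forecast of 2.45 Å for C7-C5 was 0.15 Å too short, which counts as a hit. The other new bond is C8-C3 measuring 2.34 Å. The forecast of 2.20 Å for C8-C3 was 0.14 Å too short, which counts as a hit.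

How far have the bonds come? The bond orders are of Wiberg's kind, in the IAO basis, at B3LYP-D3(BJ)/def2-SVP. C7-C5 has made 17% of its change in bond order at the transition state, and C8-C3 has made 24% of its change in bond order. The two forming bonds have made 20% of their change in bond order on average. The three bonds brought in by the partners stand at C5-C3 with a bond order of 2.54, C7-N1 with a bond order of 1.29 and N1-C8 with a bond order of 1.32. Along the path the bonds change in one stage. On the position of the saddle point, the blind forecast that the transition state would be early holds: this is an early transition state.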